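In `[N-:4]=[N+:5]=[O:7].CC(C)(C)O/[CH:9]=[CH:1]/C>>CC(C)(C)O[C@@H:9]1[O:7][N:5]=[N:4][C@H:1]1C`, the alkene carbon C9 carries a tert-butoxy group through its oxygen, and the alkene carbon C1 carries a methyl group. N4 is the nitrogen end of the other molecule, O7 is its oxygen end, and N5 sits between them. The bonds that form are O7-C9 and N4-C1, and the product is a five-membered ring.

The step drawn here, read from left to right, is a 1,3-dipolar cycloaddition of nitrous oxide to an alkene.

The forecaster reasoned that the nitrogen-nitrogen-oxygen partner was a poor one, stabilised in its linear form. It thought that this partner must bend considerably on the way up. The forecaster argued that the tert-butoxy group on the alkene should lower the barrier noticeably. The forecaster judged the methyl group on C1 to be roughly a wash. The forecaster reasoned that two new sigma bonds would pay for the lost carbon-carbon pi bond and part of the partner's bonding. It expected the weak nitrogen-oxygen single bond in the ring to keep the gain in check. The reaction should still run clearly downhill.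

Before any numbers, the ground rules: unless something else is named, an energy here is an electronic energy at ωB97M-V/def2-TZVP on geometries from B3LYP-D3(BJ)/def2-SVP in the gas phase and a barrier is counted from the separated molecules. The climb to the saddle point comes to a barrier of 25.1 kcal/mol at ωB97M-V/def2-TZVP//B3LYP-D3(BJ)/def2-SVP in the gas phase, in electronic energy, above the separated molecules. The blind forecast of 22.0 kcal/mol for the barrier in electronic energy above the separated molecules at ωB97M-V/def2-TZVP//B3LYP-D3(BJ)/def2-SVP in the gas phase was 3.1 kcal/mol too low.

Zero-point energy is the vibrational energy a molecule keeps even at absolute zero. With that term in the count, the climb stands at a barrier of 26.3 kcal/mol at ωB97M-V/def2-TZVP//B3LYP-D3(BJ)/def2-SVP in the gas phase, in electronic energy with zero-point energy, above the separated molecules. Enthalpy comes next, at a barrier of 25.4 kcal/mol at ωB97M-V/def2-TZVP//B3LYP-D3(BJ)/def2-SVP in the gas phase, in enthalpy, above the separated molecules. Free energy gives a barrier of 37.8 kcal/mol at ωB97M-V/def2-TZVP//B3LYP-D3(BJ)/def2-SVP in the gas phase, in free energy (harmonic, 1 atm), above the separated molecules. The low modes get their own treatment in a barrier of 37.8 kcal/mol at ωB97M-V/def2-TZVP//B3LYP-D3(BJ)/def2-SVP in the gas phase, in free energy (low modes after Grimme, 1 atm), above the separated molecules. A change of standard state gives a barrier of 35.9 kcal/mol at ωB97M-V/def2-TZVP//B3LYP-D3(BJ)/def2-SVP in the gas phase, in free energy (harmonic, 1 M), above the separated molecules, and the low-mode version of it is a barrier of 35.9 kcal/mol at ωB97M-V/def2-TZVP//B3LYP-D3(BJ)/def2-SVP in the gas phase, in free energy (low modes after Grimme, 1 M), above the separated molecules.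

Now keep the structures and change the method. Keeping the structures of the saddle point and of the minima on both sides as B3LYP-D3(BJ)/def2-SVP gave them, the barrier in electronic energy above the separated molecules in the gas phase is 18.8 kcal/mol at B3LYP-D3(BJ)/def2-SVP, 16.7 kcal/mol at B3LYP-D3(BJ)/6-31G(d), 22.0 kcal/mol at B3LYP-D3(BJ)/def2-TZVP, 28.0 kcal/mol at M06-2X/def2-TZVP and 25.1 kcal/mol at ωB97M-V/def2-TZVP. Changing the basis set alone, with B3LYP-D3(BJ)/def2-SVP as the reference, B3LYP-D3(BJ)/6-31G(d)//B3LYP-D3(BJ)/def2-SVP gives a barrier, counted from the separated molecules, that is 2.1 kcal/mol lower, in electronic energy in the gas phase. A second such change follows: with B3LYP-D3(BJ)/def2-SVP as the reference, B3LYP-D3(BJ)/def2-TZVP//B3LYP-D3(BJ)/def2-SVP gives a barrier, counted from the separated molecules, that is 3.2 kcal/mol higher, in electronic energy in the gas phase. Changing functional and basis set, with B3LYP-D3(BJ)/def2-SVP as the reference, M06-2X/def2-TZVP//B3LYP-D3(BJ)/def2-SVP gives a barrier, counted from the separated molecules, that is 9.2 kcal/mol higher, in electronic energy in the gas phase.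

That leaves where the step leads, which is the closed ring. The step ends with a reaction energy of -14.5 kcal/mol at ωB97M-V/def2-TZVP//B3LYP-D3(BJ)/def2-SVP in the gas phase, in electronic energy, between the minima at the two ends of the path. The geometry's own method has a reaction energy of -7.4 kcal/mol at B3LYP-D3(BJ)/def2-SVP in the gas phase, in electronic energy, between the minima at the two ends of the path. The molecules on their own give a reaction energy of -18.6 kcal/mol at ωB97M-V/def2-TZVP//B3LYP-D3(BJ)/def2-SVP in the gas phase, in electronic energy, between the separate, relaxed molecules of the two sides. The blind forecast of -22.0 kcal/mol for the reaction energy in electronic energy between the separate, relaxed molecules of the two sides at ωB97M-V/def2-TZVP//B3LYP-D3(BJ)/def2-SVP in the gas phase was 3.4 kcal/mol too low.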